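`CC(C)(C)C=[C:2]=[O:9].O=[C:8]=[CH:7]F`

The bonds at issue are C7-C2, C8-O9, C7-C8 and C2-O9, and their atoms carry labels in the reaction as drawn: `CC(C)(C)C=[C:2]=[O:9].O=[C:8]=[CH:7]F>>CC(C)(C)/C=[C:2]1\[O:9][C:8](=O)[C@@H:7]1F`. The step drawn here, read from left to right, is a [2+2] cycloaddition of two ketenes to a 4-alkylidene beta-lactone (the diketene type).

The left-hand molecule, `CC(C)(C)C=[C:2]=[O:9]`, is tert-butylketene: a tert-butyl group stands on a methine carbon, that carbon is double-bonded to C2, and C2 is double-bonded to O9. The second molecule, `O=[C:8]=[CH:7]F`, is fluoroketene: C7 bears one fluorine and one hydrogen and is double-bonded to C8, and C8 is double-bonded to an oxygen that carries no label.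

The two ketenes offer different parts of themselves to the reaction. From tert-butylketene the reacting pair is the carbon-oxygen double bond C2-O9; from fluoroketene it is the carbon-carbon double bond C7-C8. The double bond between C2 and the methine carbon lies outside the list of changes, and so does the double bond between C8 and its unlabelled oxygen.

Two bonds form. C7-C2 forms between the fluorine-bearing carbon of one ketene and the central carbon of the other. C8-O9 forms between the central carbon of fluoroketene and the oxygen of tert-butylketene. Neither of the other two bonds is broken: C7-C8 drops to a single bond, and C2-O9 drops to a single bond.

The product, `CC(C)(C)/C=[C:2]1\[O:9][C:8](=O)[C@@H:7]1F`, contains a new four-membered ring of C2, O9, C8 and C7. C2 now bears an exocyclic double bond to the carbon with the tert-butyl group, C8 bears a carbonyl oxygen, O9 is the ring oxygen, and C7 is a stereocentre with its fluorine and hydrogen.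

Both barriers count from the separated molecules, at B3LYP-D3(BJ)/def2-SVP, with geometries and harmonic frequencies of that level, as ideal gases at 298.15 K and 1 atm each; in this class two molecules meet at the saddle point. From electronic to Gibbs free energy a barrier adds three changes: zero-point energy, thermal enthalpy, and entropy times minus the temperature. 12.9 kcal/mol in electronic energy, 25.8 kcal/mol in free energy: a correction of +12.9 kcal/mol. Two molecules become one unit at the saddle point, so free motion turns into vibration: the entropy term alone comes to +12.2 kcal/mol. In the 272 reactions counted for this class the median correction is +14.0 kcal/mol, four in five from +13.1 kcal/mol to +14.9 kcal/mol; here it lies under that range. What to try on a further reaction of the class: add 14.0 kcal/mol, allow a margin of 0.9 kcal/mol; at least four cases in five stayed inside that. Here: 26.9 kcal/mol by the sum, 25.8 kcal/mol by the calculation: 1.1 kcal/mol apart, outside the margin.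

How often such an estimate holds was counted on some computed cases of the class; for further cases it may hold less often.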